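An aryl group on a ketone carbon and a methoxy group on an alkyne carbon sit at the reacting atoms of the reaction as drawn, `COc1cccc([C:1](=[O:10])[CH:2]=[C:3]=[O:6])c1.CO[C:4]#[CH:5]>>COc1cccc(-[c:1]2[o:10][c:4](OC)[cH:5][c:3](=[O:6])[cH:2]2)c1`. The step drawn here, read from left to right, is a [4+2] cycloaddition of an alpha-oxoketene with an alkyne to a 4H-pyran-4-one.

In `COc1cccc([C:1](=[O:10])[CH:2]=[C:3]=[O:6])c1`, the chain of reacting atoms runs from O10 through C1 and C2 to C3. O10 is the oxygen of a ketone, double-bonded to C1. C1 also carries the aryl group, a benzene ring with a methoxy group meta to the point of attachment; this ring and its methoxy group are the same on both sides of the reaction. C2 bears one hydrogen and stands between the ketone carbon C1 and the ketene carbon C3. C3 is double-bonded to both C2 and O6. In `CO[C:4]#[CH:5]`, C4 and C5 are joined by a triple bond. C4 bears the methoxy group through its oxygen, and C5 bears one hydrogen.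

Two bonds form in the step. O10-C4 joins the ketone oxygen to the methoxy-bearing alkyne carbon, and C3-C5 joins the ketene carbon to the hydrogen-bearing alkyne carbon. The other changes lie in the bonds between the reacting atoms of each molecule. O10-C1 drops to a single bond. C2-C3 drops to a single bond. C1-C2 rises to a double bond. C4-C5, a triple bond on the left, stands as a double bond on the right. The product holds a new ring of six atoms, in which O10 links C1 and C4: C1 keeps the aryl group, C4 the methoxy group, C2 and C5 one hydrogen each, and C3 the carbonyl oxygen O6.

Both barriers count from the separated molecules, at B3LYP-D3(BJ)/def2-SVP, with geometries and harmonic frequencies of that level, as ideal gases at 298.15 K and 1 atm each; in this class two molecules meet at the saddle point. From electronic to Gibbs free energy a barrier adds three changes: zero-point energy, thermal enthalpy, and entropy times minus the temperature. This reaction's barrier: 3.4 kcal/mol in electronic energy, 16.6 kcal/mol in free energy; the correction is +13.2 kcal/mol. Two molecules become one unit at the saddle point, so free motion turns into vibration: the entropy term alone comes to +12.7 kcal/mol. In the 239 reactions counted for this class the median correction is +12.7 kcal/mol, four in five from +11.4 kcal/mol to +13.9 kcal/mol; here it lies inside that range. What to try on a further reaction of the class: add 12.7 kcal/mol, allow a margin of 1.3 kcal/mol; at least four cases in five stayed inside that. 3.4 kcal/mol plus 12.7 kcal/mol makes 16.1 kcal/mol; computed: 16.6 kcal/mol; the gap, 0.5 kcal/mol, lies inside the margin.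

How often such an estimate holds was counted on some computed cases of the class; for further cases it may hold less often.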